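A: On seeing `C[CH:7](C)[CH2:5][NH:9][CH:4]=[C:3]=[O:6]` drawn next to `[CH2:5]=[NH+:9]/[CH:4]=[C:3](/[O-:6])[CH:7](C)C`, the forecaster thought of an alkyl group wandering along a conjugated frame. The isopropyl carbon C7 is bonded to the methylene carbon C5 on one side of the arrow and to the ketene carbon C3 on the other.

B: So C7-C5 breaks and C7-C3 forms. What else is drawn differently?

A: C5-N9 rises to a double bond, and nitrogen carries a formal positive charge in the product. C3-O6 drops to a single bond, and the oxygen carries the negative one. Reactant neutral, product with two formal charges.

B: What did the forecaster make of that for the saddle point?

A: The forecaster reasoned that a charge-separated product without any medium around it would lie above the neutral reactant. It reasoned that the transition state would therefore be late.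

B: And the barrier?

A: The forecaster argued that such a shift could not run through a well-stabilised cyclic array. It pictured the migrating carbon with both partial bonds long and weak. The forecaster thought that the secondary nature of C7 and the ketene carbon as acceptor would help somewhat, but it judged that neither would pay for cutting a full sigma bond while building an ionic product. A very high barrier was expected.

B: Which of the two partial bonds was expected to be the more stretched?

A: The breaking one should be slightly the longer, the forecaster reasoned, because a late geometry would already have cut C7 loose from C5.

B: Then to the calculation. Geometry to begin with: where does C7 sit between its two partners?

A: For reference, the optimised reactant has C7-C5 measuring 1.54 Å at the reactant end of the path. At the saddle point the new contact appears as C7-C3 measuring 2.14 Å at the transition state. The forecast of 2.15 Å for C7-C3 was 0.01 Å too long, which counts as a hit.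

B: And the old bond?

A: The same structure has C7-C5 measuring 2.24 Å. On this second distance, the forecast of 2.25 Å for C7-C5 was 0.01 Å too long, which counts as a hit.

B: How much bonding is left in each? I need to know what is being counted.

A: A word on definitions: the bond orders are of Wiberg's kind, in the IAO basis and the charges are IAO charges, at B3LYP-D3(BJ)/def2-SVP. The computed saddle point carries a C7-C3 bond order of 0.40 at the transition state and a C7-C5 bond order of 0.38.

B: Does the frame respond as well?

A: Along the frame there is a C5-N9 bond order of 1.32, together with a C3-O6 bond order of 1.86.

B: Is there any intermediate stop?

A: Regarding the profile, the path has a single stage.

B: How far along is the exchange at the top?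

A: Bond by bond, C7-C3 has made 42% of its change in bond order at the transition state, and C7-C5 has made 62% of its change in bond order. Across the pair, the two forming and breaking bonds have made 52% of their change in bond order on average. As to where the saddle point lies: the blind forecast that the transition state would be late does not hold: the saddle point is central.

B: Now the energies. By which convention?

A: Here it is: what follows is electronic energy at ωB97M-V/def2-TZVP on geometries from B3LYP-D3(BJ)/def2-SVP in the gas phase wherever nothing else is named, with each barrier counted from the minimum at the reactant end of the path. The calculation assigns the step an 18.3 kcal/mol reaction energy in electronic energy between the minima at the two ends of the path at ωB97M-V/def2-TZVP//B3LYP-D3(BJ)/def2-SVP in the gas phase.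

B: And the height of the climb?

A: The shift of C7 has a barrier in electronic energy above the minimum at the reactant end of the path at ωB97M-V/def2-TZVP//B3LYP-D3(BJ)/def2-SVP in the gas phase that comes to 61.5 kcal/mol. The blind forecast of 58.0 kcal/mol for the barrier in electronic energy above the minimum at the reactant end of the path at ωB97M-V/def2-TZVP//B3LYP-D3(BJ)/def2-SVP in the gas phase was 3.5 kcal/mol too low.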